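`[CH:6]#[N+:5][S-:9].C[C:4](C)=[CH:3]C=O`

Two bonds have to be made here, C6-C3 and S9-C4, in `[CH:6]#[N+:5][S-:9].C[C:4](C)=[CH:3]C=O>>C[C:4]1(C)[S:9][N:5]=[CH:6][C@H:3]1C=O`. No bond breaks outright in the drawing. I read the left side. C6 carries one hydrogen and is triple-bonded to N5, and N5 carries S9. N5 has the positive formal charge and S9 the negative one. In the other molecule, C4 holds two methyl groups and is double-bonded to C3, and C3 holds the formyl group. I read the right side. C6-N5 is now drawn double, and C3-C4 drops to a single bond. The ring runs C3, C4, S9, N5, C6, so it has five members.

As drawn, from left to right, this step is a 1,3-dipolar cycloaddition of a nitrile sulfide to an alkene.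

In the transition state, the formyl group's C=O is s-trans to the reacting C3-C4 double bond. The saddle point and the minima on both sides were optimised at B3LYP-D3(BJ)/def2-SVP in the gas phase. Every other level here is a single point on those structures. I have two questions. How high is the barrier? How far does that number differ from one level to another?

One convention comes before any number: unless something else is named, an energy here is an electronic energy at B3LYP-D3(BJ)/def2-SVP in the gas phase, and a barrier is counted from the separated molecules. My starting point is a barrier in electronic energy above the separated molecules at B3LYP-D3(BJ)/def2-SVP in the gas phase that comes to 4.7 kcal/mol. I take the others in a fixed order. The opening entry is a barrier in electronic energy above the separated molecules at B3LYP/6-31G(d)//B3LYP-D3(BJ)/def2-SVP in the gas phase that comes to 12.5 kcal/mol. Next comes a barrier in electronic energy above the separated molecules at B3LYP-D3(BJ)/6-31G(d)//B3LYP-D3(BJ)/def2-SVP in the gas phase that comes to 4.4 kcal/mol. The last entry is a barrier in electronic energy above the separated molecules at ωB97X-D/6-311+G(d,p)//B3LYP-D3(BJ)/def2-SVP in the gas phase that comes to 8.5 kcal/mol.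

Now the other end of the path. What separates the product from the two starting molecules? I keep the same order. I begin with a reaction energy in electronic energy between the separate, relaxed molecules of the two sides at B3LYP-D3(BJ)/def2-SVP in the gas phase that comes to -38.6 kcal/mol. The next entry is a reaction energy in electronic energy between the separate, relaxed molecules of the two sides at B3LYP/6-31G(d)//B3LYP-D3(BJ)/def2-SVP in the gas phase that comes to -31.3 kcal/mol. After it stands a reaction energy in electronic energy between the separate, relaxed molecules of the two sides at B3LYP-D3(BJ)/6-31G(d)//B3LYP-D3(BJ)/def2-SVP in the gas phase that comes to -39.9 kcal/mol. I close this list with a reaction energy in electronic energy between the separate, relaxed molecules of the two sides at ωB97X-D/6-311+G(d,p)//B3LYP-D3(BJ)/def2-SVP in the gas phase that comes to -44.2 kcal/mol.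

Back to the saddle point, and to my second question. I set each barrier against the one from the level that supplied the structures.

Going from B3LYP-D3(BJ)/def2-SVP to B3LYP/6-31G(d)//B3LYP-D3(BJ)/def2-SVP, in electronic energy in the gas phase, raises the barrier, counted from the separated molecules, by 7.8 kcal/mol.

I move on to the next name on my list.

Going from B3LYP-D3(BJ)/def2-SVP to B3LYP-D3(BJ)/6-31G(d)//B3LYP-D3(BJ)/def2-SVP, in electronic energy in the gas phase, moves the barrier, counted from the separated molecules, by 0.3 kcal/mol, which counts as about the same.

One name remains.

Going from B3LYP-D3(BJ)/def2-SVP to ωB97X-D/6-311+G(d,p)//B3LYP-D3(BJ)/def2-SVP, in electronic energy in the gas phase, raises the barrier, counted from the separated molecules, by 3.8 kcal/mol.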